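On seeing `c1cc(ccc1C)NC(=O)c1[c:8]([O-:6])nccc1.Fc1ccc([CH2:9][Br:4])cc1>>c1cc([CH2:9][O:6][c:8]2c(cccn2)C(Nc2ccc(cc2)C)=O)ccc1F.[Br-:4]` the forecaster pictured O6 attacking C9 from the back as the bromide left. In kind, the step is a substitution of halide by an aryloxide. The substrate is `c1(cccn[c:8]1[O-:6])C(=O)Nc1ccc(C)cc1` and the fluorobenzyl bromide is `c1cc(F)ccc1[CH2:9][Br:4]`. As drawn, O6-C9 forms and C9-Br4 breaks. O6 sits on C8, the ring carbon next to the pyridine nitrogen, and the amide group stands on the neighbouring ring carbon.

The forecaster judged the substrate to be a tamed oxyanion. The forecaster reasoned that its charge was spread into the pyridine ring and onto the ring nitrogen, with the amide group drawing off more. The amide hydrogen was thought to pin O6 through an internal contact, and that contact would have to weaken as O6 reached for C9. The anion should therefore react less readily than a plain phenoxide. The fluorobenzyl bromide should be the favourable partner, since the ring should ease the flattening carbon at the transition state and bromide should leave easily. The forecaster assumed that the step would add only a small further cost in entropy. From these points the forecaster inferred one figure for the barrier. The forecaster reasoned that the stabilised oxyanion and bromide were both fairly weak bases, so the step should give off energy in moderate measure. Such a step should have a moderately early, loose transition state, with O6-C9 long and C9-Br4 stretched in part.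

Both geometries and energies come from OrbMol v2, which is a neural network potential. Gas-phase free energy (298 K, 1 atm, low modes treated after Grimme) is meant, counted from the complex of the two partners, if nothing else is said. How high is the step? The calculation shows a barrier that comes to 16.9 kcal/mol. The blind forecast of 13.0 kcal/mol for the barrier turned out 3.9 kcal/mol too low. The path started from one starting conformer.

Next comes the look of the saddle point. GFN2-xTB yielded both the charges and the Wiberg bond orders. The bonds in play carry a bond order of 0.36 for O6-C9 in the transition structure, a bond order of 0.40 for C9-Br4 and a bond order of 1.27 for C8-O6. Between the two partners, the substrate has given up charge at the transition state, and the fluorobenzyl bromide has taken up charge at the transition state.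

For the leaving bromide there is C9-Br4 at 1.99 Å in the path's first minimum, set beside a C9-Br4 distance of 2.58 Å at the transition state. The forecast of 2.33 Å for C9-Br4 was 0.25 Å too short. On the oxygen side stand O6-C9 at 1.45 Å at the product end and O6-C9 at 1.96 Å at the saddle. The forecast of 2.03 Å for O6-C9 turned out 0.07 Å too long. The potential was trained to match ωB97M-V in def2-TZVPD.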